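Bonds to be made and broken, as drawn: `CC[C@@H]1[C@@H]([N+](=O)[O-])[C@@H:2]2[CH:4]=[CH:9][C@H:6]1[C:8](=O)[O:7]2>>O=[C:8]=[O:7].CC[C@@H]1[C@@H]([N+](=O)[O-])[CH:2]=[CH:4][CH:9]=[CH:6]1`. The starting material is a single molecule, a carbon ring with a lactone link across it. Ring atoms C2 and C6 are joined to each other in three ways: through C4 and C9, which carry the one carbon-carbon double bond; through two unlabelled ring carbons; and through O7 and C8, the lactone link, where C8 also carries a carbonyl oxygen. C2 bears one hydrogen besides O7, and C6 bears one hydrogen besides C8. The unlabelled carbon next to C2 carries a nitro group, and the unlabelled carbon next to C6 carries an ethyl group. Two bonds break, C6-C8 and C2-O7, and no bond forms between atoms that were apart. C8 and O7 leave with the carbonyl oxygen as carbon dioxide, in which O7-C8 rises to a double bond. In the carbon ring left behind, C4-C2 and C6-C9 rise to double bonds and C9-C4 drops to a single bond, giving a diene that runs from C2 to C6.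

34 reactions that we have computed ourselves make up a card (a summary in numbers, counted over reactions of one class) of this reaction's class: each is, as drawn, a retro-Diels-Alder loss of carbon dioxide from the bicyclic adduct of a 2-pyrone and an alkene; they all start from the adduct of 2-pyrone and an (E)-1,2-disubstituted alkene. Energies are electronic energies at ωB97M-V/def2-TZVP//B3LYP-D3(BJ)/def2-SVP in the gas phase; a barrier counts from the minimum at the reactant end of the path. From 38.1 kcal/mol to 40.4 kcal/mol run the middle eight tenths of the card's barriers; the median of all is 39.5 kcal/mol. On its own members, one left out at a time, the card's estimate errs by 0.8 kcal/mol on the mean and stays within two kcal/mol for 94% of them. This reaction's own estimate, made without it, is 39.5 kcal/mol. This reaction's own calculation finds a barrier of 39.4 kcal/mol. This barrier lies inside the span in which eight of ten of the card's barriers lie. The estimate missed by 0.1 kcal/mol, too high; that is smaller than the card's mean error of 0.8 kcal/mol. At the saddle point, C6-C8 spans 1.77 Å to 1.81 Å over the card's middle eight tenths, is estimated at 1.78 Å and calculated at 1.79 Å; C2-O7 spans 2.15 Å to 2.21 Å over the card's middle eight tenths, is estimated at 2.18 Å and calculated at 2.16 Å.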